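In `C[C:2](Cl)=[C:5]=O.COC(=O)OC[CH:7]=[O:9]>>COC(=O)OC[C@@H:7]1[C@:2](C)(Cl)[C:5](=O)[O:9]1`, a chlorine atom and a methyl group sit on C2, and a methylene group sits on C7, with the oxygen of a methyl carbonate on that methylene. As drawn, from left to right, this step is a [2+2] cycloaddition of a ketene with a carbonyl compound to a beta-lactone.

The left-hand molecule, `C[C:2](Cl)=[C:5]=O`, is the ketene. C2 is double-bonded to C5, and C5 is double-bonded to its oxygen, so C5 stands between two double bonds and bears no other substituent. C2 bears no hydrogen; its two substituents are the chlorine and the methyl group. The right-hand molecule, `COC(=O)OC[CH:7]=[O:9]`, is an aldehyde: C7 bears one hydrogen, is double-bonded to O9, and is tied through the methylene group to the carbonate. The carbonyl and methoxy groups of the carbonate stand outside the bonds that change.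

Two bonds form between the molecules, and each joins an atom of the ketene to an atom of the aldehyde. C2-C7 is a new carbon-carbon bond, joining the carbon that bears the chlorine to the aldehyde carbon. C5-O9 is a new carbon-oxygen bond, joining the ketene carbon that bears the oxygen to the aldehyde oxygen. C2-C5 drops to a single bond, and C7-O9 drops to a single bond.

The product, `COC(=O)OC[C@H:7]1[O:9][C:5](=O)[C@@:2]1(C)Cl`, holds a new four-membered ring of C2, C5, O9 and C7. C2 now bears the chlorine and the methyl group beside its two ring bonds, C7 bears its hydrogen and the methylene group with the carbonate, and C5 keeps its double bond to oxygen. C2 and C7 are drawn as stereocentres with defined configuration.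

B3LYP-D3(BJ)/def2-SVP for energies, geometries and harmonic frequencies alike, ideal gases at 298.15 K and 1 atm each; in this class two molecules meet at the saddle point, and barriers count from the separated molecules. From electronic to Gibbs free energy a barrier adds three changes: zero-point energy, thermal enthalpy, and entropy times minus the temperature. In electronic energy 18.4 kcal/mol, in free energy 31.5 kcal/mol: this reaction's correction comes to +13.1 kcal/mol. Two molecules become one unit at the saddle point, so free motion turns into vibration: the entropy term alone comes to +12.9 kcal/mol. In the 380 reactions counted for this class the median correction is +14.2 kcal/mol, four in five from +13.6 kcal/mol to +15.1 kcal/mol; here it lies under that range. Adding 14.2 kcal/mol to the electronic barrier of each of these reactions gave the one in free energy to within 0.9 kcal/mol in at least four cases in five: the margin to keep. This reaction's own sum, 32.6 kcal/mol, misses the computed 31.5 kcal/mol by 1.1 kcal/mol: outside the margin.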